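Ring carbons flank the amide nitrogen in each structure below, and the carbonyl carbon carries a different neighbour in each. In each the step is a rotation around the carbon-nitrogen bond of a tertiary amide. Connectivity stays the same throughout, and start and end are drawn alike. The first structure is `c12sc(nc1cccc2)NC([C@@H]1OC(O[C@H:4]1[C:1](=[O:6])[N:3]1[CH2:2]CN(C[CH2:5]1)Cc1cc(ccc1)C)(C)C)=O`, case A: N3 belongs to a piperazine ring whose opposite nitrogen carries a methylbenzyl group, and C1 is bonded to C4 of a dimethyl dioxolane ring that also bears a benzothiazolyl amide. OrbMol v2 (a neural network potential) produced both geometries and energies. The ring neighbours of N3, C2 and C5, are methylene groups. The side of O6 of case A is held by C5 before the turn and by C2 after the turn, and a turn about C1-C4 of case A comes with the motion. The second structure is `[C:13]([N:9]1[C@@H:11](C[C@@H]2CCCC[C@@H:8]21)[C:12](=O)O)(=[O:7])[C@@H:10](CSC(c1ccccc1)=O)C`, case B: N9 belongs to a pyrrolidine ring fused to a cyclohexane ring, C8 is a fusion carbon, and C11 bears the carboxylic acid carbon C12. Both ring neighbours of N9 are substituted stereocentres. The carbonyl carbon C13 is bonded to C10, an open-chain stereocentre with a methyl group and a methylene group linked through sulfur to a benzoyl group. Before the turn C11 of case B stands on the side of O7, and after the turn C8 does. A turn about C10-C13 of case B comes with the motion, and C11-C12 of case B turns as well on the way. The third structure is `O[C@@H]1[C@H](Oc2ccc(/C=[C:17](/[C:19]([N:15]3[CH2:16]COC[CH2:18]3)=[O:14])C)cc2O)O[C@H]([C@H](C)O)[C@H]1O`, case C: N15 belongs to a morpholine ring, with the methylene groups C16 and C18 beside it, and C19 is bonded to C17, an alkene carbon with a methyl group. The double bond of C17 leads to a phenol ring that carries a sugar ring through oxygen. C18 and C16 of case C trade places: C18 is on the side of O14 before the turn, C16 after the turn. C17-C19 of case C turns as well on the way. How do the barriers of these turns rank? Gas-phase electronic energy is meant, counted from the starting minimum. The computation yields a 13.3 kcal/mol barrier for case C and a climb of 20.3 kcal/mol to the saddle point for case A. The same scale carries a 25.7 kcal/mol barrier for case B. A single starting conformer stands behind each barrier. The step of case A ends 1.9 kcal/mol above its start, and the end of case B lies 10.7 kcal/mol above the start. The end minus the start of case C is 0.9 kcal/mol, too little to call one the lower. Ranked by rising barrier: case C, case A, case B. C1-N3 of case A goes from 1.35 Å before the turn to 1.43 Å in the transition state and to 1.36 Å after the turn. The molecules differ in more than the groups next to the axis. C13-N9 of case B reads 1.44 Å at the transition state, against 1.35 Å before the turn and 1.36 Å after the turn. OrbMol v2 was trained to match ωB97M-V in def2-TZVPD. C19-N15 of case C reads 1.44 Å at the saddle, against 1.37 Å before the turn and 1.36 Å after the turn. A single way over the top was computed in each molecule, and others may exist.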